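The ring of atoms in which the bonds change can be traced on the reaction as drawn, `CO/[CH:6]=[CH:8]/[CH:1]=[CH2:2].c1cncc(C[CH:4]=[O:9])c1>>CO[C@H:6]1[CH:8]=[CH:1][CH2:2][C@@H:4](Cc2cccnc2)[O:9]1`: it runs from C2 through C1, C8, C6 and O9 to C4, and it closes across C2-C4. At the saddle point these reacting atoms form a ring of six atoms, and the transition state is endo. The step drawn here, read from left to right, is a hetero-Diels-Alder reaction of a diene with a heterodienophile.

The structures show what must change. One partner is a chain of four carbons, C6, C8, C1 and C2, with double bonds at C6-C8 and C1-C2 and a methoxy group on C6. The other partner has a carbon-oxygen double bond, C4-O9, and C4 is linked through a methylene group to a pyridine ring. Two bonds form: C2-C4 and C6-O9. C4-O9 drops to a single bond, as do C2-C1 and C8-C6, while C1-C8 rises to a double bond. In the product, C6 carries both the methoxy group and O9, and C2 has become a methylene group of the new ring.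

The saddle point and the minima on both sides were optimised at B3LYP-D3(BJ)/def2-SVP, and every further level named below is a single point on those structures. How high is the barrier to this step, how much energy does the step release, and how far do these numbers differ from level to level? Energies are given in electronic energy at B3LYP-D3(BJ)/def2-SVP in the gas phase and a barrier is counted from the separated molecules, unless something else is named. The geometry's own level gives a barrier of 11.8 kcal/mol at B3LYP-D3(BJ)/def2-SVP in the gas phase, in electronic energy, above the separated molecules. For the step as a whole, the calculation arrives at a reaction energy of -29.2 kcal/mol at B3LYP-D3(BJ)/def2-SVP in the gas phase, in electronic energy, between the separate, relaxed molecules of the two sides.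

What does a single point at M06-2X/6-311+G(d,p) give for the same step? It yields a barrier of 16.0 kcal/mol at M06-2X/6-311+G(d,p)//B3LYP-D3(BJ)/def2-SVP in the gas phase, in electronic energy, above the separated molecules. In electronic energy in the gas phase, the change from B3LYP-D3(BJ)/def2-SVP to M06-2X/6-311+G(d,p)//B3LYP-D3(BJ)/def2-SVP raises the barrier, counted from the separated molecules, by 4.2 kcal/mol. The step as a whole comes to a reaction energy of -31.5 kcal/mol at M06-2X/6-311+G(d,p)//B3LYP-D3(BJ)/def2-SVP in the gas phase, in electronic energy, between the separate, relaxed molecules of the two sides.

The remaining single point on the same structures brings a barrier of 17.5 kcal/mol at M06-2X/def2-TZVP//B3LYP-D3(BJ)/def2-SVP in the gas phase, in electronic energy, above the separated molecules. In electronic energy in the gas phase, the change from B3LYP-D3(BJ)/def2-SVP to M06-2X/def2-TZVP//B3LYP-D3(BJ)/def2-SVP raises the barrier, counted from the separated molecules, by 5.7 kcal/mol. For the step as a whole, the corresponding figure is a reaction energy of -30.1 kcal/mol at M06-2X/def2-TZVP//B3LYP-D3(BJ)/def2-SVP in the gas phase, in electronic energy, between the separate, relaxed molecules of the two sides.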